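Seeing only these structures, the forecaster thought of a thermal hydrogen shift across a conjugated triene. Let us put the labelled reaction on the board: `CC(C)(C)[CH2:6]/[CH:10]=[CH:1]\[CH:5]=[CH:3]/[CH:11]=[CH2:7]>>CC(C)(C)/[CH:6]=[CH:10]/[CH:1]=[CH:5]\[CH:3]=[CH:11]/[CH3:7]`. H6 is bonded to C6, the saturated carbon that also carries the tert-butyl group, and at the other end of the chain stands the methylene carbon C7. Counting along C6, C10, C1, C5, C3, C11, C7 we pass seven atoms, and the hydrogen travels from one end of that count to the other. H6-C6 breaks and H6-C7 forms. In the same step C6-C10, C1-C5 and C3-C11 each rise to a double bond, while C10-C1, C5-C3 and C11-C7 each drop to a single bond.

Now let us follow the forecaster's reasoning. The forecaster reasoned that the product would be the more substituted triene, with the conjugation reaching the carbon that bears the tert-butyl group, so the step should run somewhat downhill. The forecaster judged that the tert-butyl group on C6 would slightly encumber the chain as it curls, and that it would weaken the bond to H6 a little. It thought the two effects would largely cancel. The forecaster expected the barrier to sit at the usual height for seven-atom hydrogen shifts in open trienes. The forecaster inferred that a somewhat downhill step would place the transition state a little on the reactant side. It expected H6-C6 to be stretched less than H6-C7 would be short of its final length. The forecaster guessed a length for each of these two bonds, and it concluded that the transition state would be early.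

That leaves three questions on the board: how high the climb is, how long the two bonds to hydrogen are, and where the saddle point stands.

We start with the energies. Energies are given in enthalpy at ωB97M-V/def2-TZVP//B3LYP-D3(BJ)/def2-SVP in the gas phase, unless something else is named, and a barrier is counted from the reactant at its lowest located minimum. Between the two ends of the step the calculation has a reaction energy in enthalpy between the separate, relaxed molecules of the two sides at ωB97M-V/def2-TZVP//B3LYP-D3(BJ)/def2-SVP in the gas phase that comes to -2.1 kcal/mol. What does a continuum of acetonitrile do to the climb? Going from the gas phase to the SMD (solvation model based on density) continuum model of acetonitrile at B3LYP-D3(BJ)/def2-SVP, in electronic energy, moves the barrier, counted from the reactant at its lowest located minimum, by 0.3 kcal/mol, which counts as about the same. And a continuum of toluene? Going from the gas phase to the SMD (solvation model based on density) continuum model of toluene at B3LYP-D3(BJ)/def2-SVP, in electronic energy, moves the barrier, counted from the reactant at its lowest located minimum, by 0.0 kcal/mol, which counts as about the same. Now the climb itself, across the functionals on our list. Keeping the structures of the saddle point and of the minima on both sides as B3LYP-D3(BJ)/def2-SVP gave them, the barrier in enthalpy above the reactant at its lowest located minimum in the gas phase is 17.8 kcal/mol at B3LYP-D3(BJ)/def2-SVP, 22.1 kcal/mol at M06-2X/6-311+G(d,p), 22.8 kcal/mol at M06-2X/def2-TZVP, 19.5 kcal/mol at ωB97X-D/def2-SVP and 23.9 kcal/mol at ωB97M-V/def2-TZVP. The blind forecast of 23.0 kcal/mol for the barrier in enthalpy above the reactant at its lowest located minimum at ωB97M-V/def2-TZVP//B3LYP-D3(BJ)/def2-SVP in the gas phase was 0.9 kcal/mol too low, which counts as a hit.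

Next we turn to the saddle point, which has a single imaginary frequency of 1432i cm-1. The path has a single stage. Take the breaking bond, which begins the path with an H6-C6 distance of 1.11 Å at the reactant end of the path. The optimised saddle point has an H6-C6 distance of 1.36 Å at the transition state. The forecast of 1.38 Å for H6-C6 was 0.02 Å too long, which counts as a hit. Now the forming bond, starting from the far side, where we find an H6-C7 distance of 1.11 Å at the product end of the path. Back at the saddle point we have an H6-C7 distance of 1.38 Å at the transition state. The forecast of 1.46 Å for H6-C7 was 0.08 Å too long, which counts as a hit.

Lengths are one measure, and the electrons give us another. For what comes next, the charges are IAO charges and the bond orders are of Wiberg's kind, in the IAO basis, at B3LYP-D3(BJ)/def2-SVP. On the migrating atom we write a charge of 0.13 e on H6 at the reactant end of the path beside a charge of 0.15 e on H6 at the transition state. The two bonds to hydrogen show H6-C6 with a bond order of 0.46 and H6-C7 with a bond order of 0.45. Along the chain, counting from C6, we have C6-C10 with a bond order of 1.33, C1-C5 with a bond order of 1.41 and C3-C11 with a bond order of 1.44. The remaining three chain bonds stand at C10-C1 with a bond order of 1.46, C5-C3 with a bond order of 1.42 and C11-C7 with a bond order of 1.37. H6-C6 has made 51% of its change in bond order, and H6-C7 has made 47% of its change in bond order. On average the two forming and breaking bonds stand at 49% of their change in bond order, with a synchronicity of 0.97 at the transition state.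

Where, then, does the saddle point stand between the two ends? The blind forecast that the transition state would be early does not hold: the saddle point is central.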